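The nitro member: `CC(C)([N+](=O)[O-])[C:1]#[CH:7].C[S:5][OH:4]>>CC(C)([N+](=O)[O-])/[CH:1]=[CH:7]/[S@@:5](C)=[O:4]`. The ethyl member: `CCC(C)(C)[C:1]#[CH:7].C[S:5][OH:4]>>CCC(C)(C)/[CH:1]=[CH:7]/[S@:5](C)=[O:4]`.

As drawn, from left to right, either reaction is a syn addition of a sulfenic acid to an alkyne over five centres, giving the vinyl sulfoxide.

Same in both: the partner is the sulfenic acid, a methyl group on S5, S5 bonded to O4, and O4 carrying H4. Same too is the alkyne end: C7 is the terminal carbon with its own hydrogen, triple-bonded to C1, and C1 is attached to a quaternary carbon that carries two methyl groups. Two bonds form and one breaks, with identical labels for both members: C1-H4 forms, C7-S5 forms, O4-H4 breaks. Sulfur ends up on the terminal carbon and the acid's hydrogen on the inner one. C1-C7 is drawn triple in the alkyne and double in the product, and S5-O4 single in the acid and double in the product. The one thing changed is the fourth substituent on that quaternary carbon: a nitro group, bound through its nitrogen, in the nitro member, and an ethyl group, bound through its methylene carbon, in the ethyl member. That group stands one atom away from C1, on a carbon that itself gains and loses no bond. Each product is a vinyl sulfoxide: S5 carries the methyl group, O4 and C7, and across C1-C7 it stands trans to the quaternary carbon, with the former H4 on C1.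

Gaps of 1.0 kcal/mol or less are left uncalled; both members' barriers are counted from the separated molecules; the level and the medium stay the same throughout: B3LYP-D3(BJ)/def2-SVP, in the gas phase; each structure is optimised at B3LYP-D3(BJ)/def2-SVP, and the harmonic frequencies are computed on it at the same level; the free energies are for 298.15 K, each molecule taken as an ideal gas at 1 atm; at the saddle point the two molecules move as one: of two molecules' translation and rotation only one molecule's is left, and the free energy counts that loss where the electronic energy does not.

In electronic energy, the nitro member has a barrier of 5.4 kcal/mol and the ethyl member one of 9.2 kcal/mol; between the two lies a gap of 3.8 kcal/mol, the nitro member being the lower.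

In free energy the barrier is 16.9 kcal/mol for the nitro member and 19.6 kcal/mol for the ethyl member, a gap of 2.7 kcal/mol with the nitro member as the lower.

Between electronic energy and free energy the two barriers move by +11.5 kcal/mol (the nitro member) and +10.4 kcal/mol (the ethyl member); taken as the ethyl member's barrier less the nitro member's, the gap is +3.8 kcal/mol in electronic energy and +2.7 kcal/mol in free energy, a move of 1.1 kcal/mol.

Taking the counted pairs of the class together, 274 pairs of 197 reactions, a barrier's move has a median size of 10.3 kcal/mol, a gap's move one of 0.3 kcal/mol, and eight of ten gaps move by no more than 0.7 kcal/mol; among the 119 pairs with a called gap in electronic energy the order is the same in free energy for 101, the other way round for none and too close to call for 18; the count takes in this pair too.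

When a further pair of the class is taken up, the gap in free energy is estimated as the gap in electronic energy, plus or minus 0.7 kcal/mol in eight cases of ten; against a gap's 0.3 kcal/mol, a barrier's own median move is 10.3 kcal/mol: twice as much or more; none of these numbers says how accurate the harmonic treatment is.

Worked on this pair: a move of 1.1 kcal/mol, beyond the allowance of 0.7 kcal/mol; the pair's order holds: the nitro member has the lower barrier in electronic energy and in free energy.

How often such an estimate holds was counted on some computed cases of the class; for further cases it may hold less often.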